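We have two molecules on the board, a furan that carries a methoxy group and a vinyl ketone whose carbonyl group bears a trifluoromethyl group: `CO[c:6]1[cH:3][cH:5]o[cH:1]1.O=C(C(F)(F)F)[CH:8]=[CH2:2]>>CO[C:6]1=[CH:3][C@@H:5]2O[C@H:1]1[C@@H:8](C(=O)C(F)(F)F)[CH2:2]2`. The furan ring has five atoms, and in the product its oxygen atom bridges a bicycle. Two bonds form, C5-C2 and C1-C8. The ring of reacting atoms at the transition state counts six, and the approach is exo with the enone s-cis.

For the furan and the enone, the reactant end of the path is one complex in which the two partners lie side by side.

Reactant end of the path, transition state, product end: in that order, the Wiberg orders (IAO basis, at B3LYP-D3(BJ)/def2-SVP) of the bonds that change: C5-C2 0.03, 0.57, 0.96; C1-C8 0.01, 0.22, 0.90; C3-C6 1.22, 1.45, 1.77; C5-C3 1.60, 1.23, 1.00; C6-C1 1.51, 1.27, 0.96; C2-C8 1.84, 1.34, 1.00.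

Each new bond joins a furan carbon next to the ring oxygen to one carbon of the vinyl group. C2 is the methylene end of the vinyl group, C8 is the carbon that carries the trifluoroacetyl group, and among the bonds that form or break the one furthest along at the transition state is C5-C2, which forms, at 58% of its change in bond order; the one least far along is C1-C8, which forms, at 23%.

The synchronicity at the transition state is 0.57: it is counted only over the bonds that form or break (C5-C2 and C1-C8), not over those that only change their order, and 1 would mean that all of them have gone through the same share of their change in bond order.

Again reactant end, transition state, product end of the path: the labelled atoms' IAO charges, at B3LYP-D3(BJ)/def2-SVP, in e: C5 0.03, 0.07, 0.09; C3 -0.23, -0.21, -0.24; C6 0.16, 0.18, 0.18; C1 -0.08, 0.02, 0.06; C2 -0.21, -0.24, -0.26; C8 -0.20, -0.24, -0.18.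

C1 is the furan carbon that lies between the ring oxygen and the carbon bearing the methoxy group, and it is the atom that bonds to C8. In the calculation, on the way to the transition state C1 has become more positive by 0.10 e: the largest such shift among the labelled atoms.

Added up over the changing bonds that end at one atom, the Wiberg orders at the reactant end of the path, at the transition state and at the product end come to: C1 (C1-C8 and C6-C1): 1.52, 1.49, 1.86, at the transition state neither lowest nor highest by as much as 0.10.

For the furan and the trifluoromethyl enone meeting in this exo arrangement, the calculation gives a barrier in electronic energy above the separated molecules at ωB97M-V/def2-TZVP//B3LYP-D3(BJ)/def2-SVP in the gas phase that comes to 12.7 kcal/mol.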